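`Fc1ccc([N:2]=[N+:9]=[N-:6])cc1.CCO[C:5]#[CH:4]>>CCO[c:5]1[n:6][n:9][n:2](-c2ccc(F)cc2)[cH:4]1`

`Fc1ccc([N:2]=[N+:9]=[N-:6])cc1.OC[C:5]#[CH:4]>>OC[c:5]1[n:6][n:9][n:2](-c2ccc(F)cc2)[cH:4]1`

The two reactions shown share their class: either one, taken from left to right as drawn, is a 1,3-dipolar cycloaddition of an azide to an alkyne.

One group is swapped between these two reactions: the ethoxy member has an ethoxy group on C5 of the alkyne, and the hydroxymethyl member has a hydroxymethyl group on that carbon. On the left-hand side of each stand two separate molecules. One is the same aryl azide in both members, a fluorophenyl ring carrying the chain N2, N9, N6, with N2 on the ring and N6 at the free end. The other is a terminal alkyne, with C4 bearing the hydrogen and C5 bearing the swapped group. On the right-hand side of each stands one molecule, with a new five-membered ring made of C4, C5, N6, N9 and N2. Two bonds are new on that side: N2-C4 and N6-C5. No link between two atoms is gone as drawn: the C4-C5 triple bond of the alkyne is now a ring bond, and N9-N6 of the azide is one too. The swapped group sits directly on an atom whose bonds change, on both sides of the arrow: C5 is an alkyne carbon on the left and a ring carbon bonded to N6 on the right. In the ethoxy member the atom attached to C5 is oxygen, and the oxygen carries the ethyl chain. In the hydroxymethyl member the attached atom is a methylene carbon, and the oxygen sits on that carbon.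

In the solvent model no structure is relaxed again: reactants and products stand as optimised in the gas phase; which member has the lower, that is the more negative, reaction energy is said only for differences above 1.0 kcal/mol; only the medium changes; the reaction energies stay electronic and at B3LYP-D3(BJ)/def2-SVP; both reaction energies are defined alike: the difference between the separate, relaxed molecules of the two sides, with the left-hand side subtracted.

The reaction energies in the gas phase are -78.7 kcal/mol (the ethoxy member) and -73.4 kcal/mol (the hydroxymethyl member); the two differ by 5.3 kcal/mol, with the ethoxy member the lower.

The ethoxy member has a reaction energy of -78.5 kcal/mol in a conductor-like polarizable continuum model of toluene, the hydroxymethyl member one of -73.2 kcal/mol; the ethoxy member's reaction energy is the lower of the two, by 5.3 kcal/mol.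

The difference, the hydroxymethyl member's reaction energy less the ethoxy member's, is what a formal exchange would cost or give: the hydroxymethyl member's reaction forwards together with the ethoxy member's backwards.

Putting the conductor-like model of toluene in place of the gas phase shifts the ethoxy member's reaction energy by +0.2 kcal/mol and the hydroxymethyl member's by +0.2 kcal/mol; the difference is +5.3 kcal/mol both times: unchanged to the tenth.

In this class, where 420 pairs of 327 reactions are counted, the median shift of a reaction energy is 0.6 kcal/mol in size, the median change of a difference 0.2 kcal/mol; eight in ten differences change by 0.6 kcal/mol or less; a lower member can be named in the gas phase in 264 pairs: in the conductor-like model of toluene the same member is lower in 237, the other in none, and the call is too close in 27; that count includes this pair.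

In the case of one more pair from this class, carry the difference in the gas phase over unchanged; eight times out of ten the difference in the conductor-like model of toluene lies within 0.6 kcal/mol of that; of the 264 ranked pairs the ranking survives in 237; for a single reaction energy the median shift is 0.6 kcal/mol, two times the difference's 0.2 kcal/mol or more; the counts compare one setting with the other and give no verdict on the continuum model.

The rule holds exactly here: the difference is the same to the tenth at both settings; the ranking is the same both times: the ethoxy member lies lower in the gas phase and in the conductor-like model of toluene.

How often such an estimate holds was counted on some computed cases of the class; for further cases it may hold less often.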